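Start with the ring of five atoms in which the bonds change at the saddle point. Trace it with me on the labelled reactant `C[C:8](/C([O-])=[N:9]/N)=[O+:4]/[CH2:6]C`. The ethyl group's methylene carbon C6 hangs on the positively charged oxygen O4. O4 is doubly bonded to C8, the carbon that also carries a methyl group. C8 is joined to the carbon that bears the negatively charged oxygen, and that carbon is doubly bonded to N9, which holds an amino group. Count the atoms: C6, O4, C8, the unlabelled carbon, N9.

What has to happen to reach `C[CH2:6][N:9](N)C(=O)[C:8](C)=[O:4]`? The bond C6-N9 forms and the bond C6-O4 breaks. The ethyl group moves from oxygen to nitrogen within one molecule. The formal charges of the reactant are gone in the product as drawn. O4 ends as the oxygen of a ketone on C8, the double bond between the unlabelled carbon and N9 drops to a single bond, and the oxygen that was negative ends as a carbonyl oxygen next to N9.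

Now you need an energy, and an energy needs a convention. In what follows, energies are given in electronic energy at B3LYP-D3(BJ)/def2-SVP in the gas phase, unless something else is named, and a barrier is counted from the minimum at the reactant end of the path. The saddle point and the minima on both sides were optimised at B3LYP-D3(BJ)/def2-SVP, and every other level you meet here is a single point on those structures.

How high is the climb at the geometry's own level? The calculation gives a 35.8 kcal/mol barrier in electronic energy above the minimum at the reactant end of the path at B3LYP-D3(BJ)/def2-SVP in the gas phase. And where does the path end? The calculation gives a reaction energy in electronic energy between the minima at the two ends of the path at B3LYP-D3(BJ)/def2-SVP in the gas phase that comes to -36.7 kcal/mol.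

How much does the barrier move when you change the level? Take the other two levels in turn. For the next one the calculation gives a 38.3 kcal/mol barrier in electronic energy above the minimum at the reactant end of the path at M06-2X/def2-TZVP//B3LYP-D3(BJ)/def2-SVP in the gas phase. As for the shift, set against B3LYP-D3(BJ)/def2-SVP, M06-2X/def2-TZVP//B3LYP-D3(BJ)/def2-SVP raises the barrier, counted from the minimum at the reactant end of the path, by 2.5 kcal/mol, both in electronic energy in the gas phase. Between the two ends of the path the calculation gives a reaction energy in electronic energy between the minima at the two ends of the path at M06-2X/def2-TZVP//B3LYP-D3(BJ)/def2-SVP in the gas phase that comes to -40.8 kcal/mol.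

What does the remaining level say? Here the calculation gives a 34.0 kcal/mol barrier in electronic energy above the minimum at the reactant end of the path at ωB97M-V/def2-TZVP//B3LYP-D3(BJ)/def2-SVP in the gas phase. As for its shift, set against B3LYP-D3(BJ)/def2-SVP, ωB97M-V/def2-TZVP//B3LYP-D3(BJ)/def2-SVP lowers the barrier, counted from the minimum at the reactant end of the path, by 1.8 kcal/mol, both in electronic energy in the gas phase. For the two ends of the path the calculation gives a reaction energy in electronic energy between the minima at the two ends of the path at ωB97M-V/def2-TZVP//B3LYP-D3(BJ)/def2-SVP in the gas phase that comes to -42.6 kcal/mol.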